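The question is what the transition state looks like, and how high the barrier is, when a ketene that bears a methoxy and a methyl group closes a ring with an aldehyde. The forecaster could see the two structures, the bonds that change, the level and the medium; it could see no number of the calculation. Partner A is `CO[C:3](C)=[C:1]=O`, which bears C1 and C3, and partner B is `CC(C)[CH:2]=[O:6]`, which bears C2 and O6. In partner A, C3 carries the methoxy group and the methyl group, and C1 is the central carbon, with its own oxygen. In partner B, C2 carries a hydrogen and the isopropyl group, and O6 is the carbonyl oxygen. The two bonds that form are C3-C2 and C1-O6. The drawn product holds a four-membered ring.

The forecaster reasoned that C1 should be the most electrophilic site of partner A, and that O6 should approach it first. It expected C1-O6 to be fairly advanced at the transition state and C3-C2 to remain long. The forecaster expected the methyl group on C3 to push C3-C2 outward. The forecaster judged that the methoxy group on C3 should not help the first phase of the reaction much. It reasoned that an uncatalysed cycloaddition of this kind should be slow, and it expected a barrier to match. The forecaster reasoned that one bond would be well formed and the other only starting, and that the ring would be far from closed. It concluded that the transition state would be central overall.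

Now the answer, beginning with the geometry. The calculation locates a saddle point with a single imaginary frequency of 398i cm-1, and the path has a single stage. How long is the carbon-carbon bond there? The product ring holds C3-C2 at 1.55 Å at the product end of the path, and the optimised saddle point holds C3-C2 at 2.44 Å at the transition state. The forecast of 2.35 Å for C3-C2 was 0.09 Å too short, which counts as a hit. The carbon-oxygen bond comes next, with C1-O6 at 1.36 Å at the product end of the path in the product ring and C1-O6 at 1.72 Å at the transition state in the saddle point. The forecast of 1.75 Å for C1-O6 was 0.03 Å too long, which counts as a hit. The imaginary mode is shared between these two bonds. Of the stretching of the two forming bonds in the imaginary mode, C3-C2 makes up 17%, and of the stretching of the two forming bonds in the imaginary mode, C1-O6 makes up 83%.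

For the electronic structure, the charges are IAO charges and the bond orders are of Wiberg's kind, in the IAO basis, at B3LYP-D3(BJ)/def2-SVP. How far have the bonds come at the saddle point? The calculation assigns a bond order of 0.25 for C3-C2 at the transition state and a bond order of 0.47 for C1-O6. The reacting double bonds of the two partners show a bond order of 1.35 for C3-C1 and a bond order of 1.34 for C2-O6. C3-C2 has made 26% of its change in bond order, and C1-O6 has made 43% of its change in bond order. The two forming bonds have made 35% of their change in bond order on average. The same structure has a synchronicity of 0.75 at the transition state. The blind forecast that the transition state would be central does not hold: this is an early transition state.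

Which way does charge move between the partners? Partner A has taken up 0.05 e of charge at the transition state, and partner B has given up 0.05 e of charge at the transition state. Atom by atom, the calculation places 0.00 e on C3 at the reactant end of the path and 0.07 e on C3 at the transition state. For the aldehyde carbon it places 0.28 e on C2 at the reactant end of the path and 0.25 e on C2 at the transition state.

The energies remain. The level is ωB97X-D/def2-SVP//B3LYP-D3(BJ)/def2-SVP in the gas phase and the energies are given in electronic energy, unless something else is named; a barrier is counted from the separated molecules. The frontier orbitals of the separate partners offer two pairings. Partner A has the HOMO of partner A at -5.9 eV at B3LYP-D3(BJ)/def2-SVP and the LUMO of partner A at -1.3 eV at B3LYP-D3(BJ)/def2-SVP. Partner B has the HOMO of partner B at -6.9 eV at B3LYP-D3(BJ)/def2-SVP and the LUMO of partner B at -0.7 eV at B3LYP-D3(BJ)/def2-SVP. Of the two pairings, the gap from the HOMO of partner B to the LUMO of partner A at B3LYP-D3(BJ)/def2-SVP, 5.6 eV, is larger than the gap from the HOMO of partner A to the LUMO of partner B at B3LYP-D3(BJ)/def2-SVP, 5.2 eV.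

What does it cost to bring the partners into the shape of the saddle point? Distortion is the first part of the answer, and the electronic distortion energy of partner B at B3LYP-D3(BJ)/def2-SVP in the gas phase, 7.9 kcal/mol, is smaller than that of partner A, 21.7 kcal/mol. The 21.7 kcal/mol of electronic energy to distort partner A, the 7.9 kcal/mol of electronic energy to distort partner B and the electronic interaction energy of -12.7 kcal/mol between them add up to the barrier of 16.9 kcal/mol in electronic energy above the separated molecules at B3LYP-D3(BJ)/def2-SVP in the gas phase. For the whole step, from the two partners to the ring, the calculation has a reaction energy in electronic energy between the separate, relaxed molecules of the two sides at ωB97X-D/def2-SVP//B3LYP-D3(BJ)/def2-SVP in the gas phase that comes to -47.2 kcal/mol. The climb that the question asks for comes out as a 20.3 kcal/mol barrier in electronic energy above the separated molecules at ωB97X-D/def2-SVP//B3LYP-D3(BJ)/def2-SVP in the gas phase. The blind forecast of 29.0 kcal/mol for the barrier in electronic energy above the separated molecules at ωB97X-D/def2-SVP//B3LYP-D3(BJ)/def2-SVP in the gas phase was 8.7 kcal/mol too high.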